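Both paths start from the same two molecules. One is `C[C:2]#[N+:1][CH2-:3]`, a chain in which C2, bearing a methyl group, is joined to N1 and N1 to the methylene end C3. The other is `O=[N+]([O-])c1ccc([C:9]#[CH:6])cc1`, whose two alkyne carbons differ: C9 is the substituted one, bearing the nitrophenyl group, and C6 is the unsubstituted one, bearing a hydrogen. Both paths make two new carbon-carbon bonds, one at C2 and one at C3. No bond is drawn as breaking, and every atom of the two molecules stays in the product. Each product holds a five-membered ring with one nitrogen atom. In both products C2 keeps its methyl group and is doubly bonded to N1, and the C6-C9 triple bond has become a double bond, while C3 remains a methylene carbon with two hydrogens.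

The fork lies in which alkyne carbon meets which end of the chain. Each path takes its name from the alkyne carbon that C2, the substituted carbon of the chain, bonds to. On the substituted carbon at substituted carbon path, drawn as `C[C:2]#[N+:1][CH2-:3].O=[N+]([O-])c1ccc([C:9]#[CH:6])cc1>>C[C:2]1=[N:1][CH2:3][CH:6]=[C:9]1c1ccc([N+](=O)[O-])cc1`, C2-C9 forms and C3-C6 forms, giving `C[C:2]1=[N:1][CH2:3][CH:6]=[C:9]1c1ccc([N+](=O)[O-])cc1`, with the nitrophenyl group on the ring carbon next to C2. On the substituted carbon at unsubstituted carbon path, drawn as `C[C:2]#[N+:1][CH2-:3].O=[N+]([O-])c1ccc([C:9]#[CH:6])cc1>>C[C:2]1=[N:1][CH2:3][C:9](c2ccc([N+](=O)[O-])cc2)=[CH:6]1`, C2-C6 forms and C3-C9 forms, giving `C[C:2]1=[N:1][CH2:3][C:9](c2ccc([N+](=O)[O-])cc2)=[CH:6]1`, with the nitrophenyl group on the ring carbon next to C3. How high is the barrier on each path? Does one barrier stand clear of the other? Which product lies lower? Where does the charge sit at each transition state?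

For the progress of the bonds and the charges on the atoms, by bond order is meant the Wiberg bond order in the IAO basis, by charge the IAO charge, at B3LYP-D3(BJ)/def2-SVP. As for the place of the saddle point on each path, the transition state is early in both paths.

Now the heights. Unless the sentence names something else, read every energy as electronic energy at ωB97M-V/def2-TZVP on geometries from B3LYP-D3(BJ)/def2-SVP in the gas phase and every barrier as measured from the separated molecules. In the calculation, the barrier in electronic energy above the separated molecules at ωB97M-V/def2-TZVP//B3LYP-D3(BJ)/def2-SVP in the gas phase on the substituted carbon at substituted carbon path, 5.2 kcal/mol, and that on the substituted carbon at unsubstituted carbon path, 5.8 kcal/mol, are about the same. Put as a gap, the barrier in electronic energy above the separated molecules at ωB97M-V/def2-TZVP//B3LYP-D3(BJ)/def2-SVP in the gas phase of the substituted carbon at unsubstituted carbon path and that of the substituted carbon at substituted carbon path lie 0.6 kcal/mol apart, which counts as about the same. As for a verdict between them, the substituted carbon at substituted carbon path and the substituted carbon at unsubstituted carbon path lie too close to name a winner. For the computed products, the reaction energy in electronic energy between the separate, relaxed molecules of the two sides at ωB97M-V/def2-TZVP//B3LYP-D3(BJ)/def2-SVP in the gas phase on the substituted carbon at unsubstituted carbon path, -98.0 kcal/mol, is lower than that on the substituted carbon at substituted carbon path, -96.6 kcal/mol.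

What differs at the two saddle points? Set side by side, the two paths are about the same in the mean share of their change in bond order that the two forming bonds have made, the charge on C2 and the synchronicity, all at the transition state. The methylene end comes next, and for this atom the charge on C3 at the transition state of the substituted carbon at unsubstituted carbon path, -0.24 e, is more positive than that at the transition state of the substituted carbon at substituted carbon path, -0.27 e. The alkyne carbons carry a charge of -0.06 e on C9 at the transition state of the substituted carbon at substituted carbon path and a charge of -0.22 e on C6. The same two carbons show a charge of -0.07 e on C9 at the transition state of the substituted carbon at unsubstituted carbon path and a charge of -0.21 e on C6. A second pair of barriers stands beside the first: the barrier in electronic energy above the separated molecules at B3LYP-D3(BJ)/def2-SVP in the gas phase on the substituted carbon at substituted carbon path, 1.2 kcal/mol, and that on the substituted carbon at unsubstituted carbon path, 1.1 kcal/mol, are about the same.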